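`CC(=O)[C:1]#[N+:6][O-:7].c1ccc([C:4]#[CH:9])nc1`

Which bonds have to be made and broken among C1, N6, O7, C4 and C9 in `CC(=O)[C:1]#[N+:6][O-:7].c1ccc([C:4]#[CH:9])nc1>>CC(=O)[c:1]1[n:6][o:7][c:4](-c2ccccn2)[cH:9]1`? As drawn, from left to right, this step is a 1,3-dipolar cycloaddition of a nitrile oxide to an alkyne.

What are the two molecules? In `CC(=O)[C:1]#[N+:6][O-:7]` an acetyl group is bonded to C1, C1 is triple-bonded to N6, and N6 is bonded to O7. N6 carries the positive formal charge and O7 the negative one. In `[CH:9]#[C:4]c1ccccn1` the triple bond lies between C4 and C9. C4 bears a pyridine ring, joined through the ring carbon next to the ring nitrogen, and C9 bears a hydrogen.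

Which bonds are new? The new bond C1-C9 joins the carbon of the nitrile oxide to the alkyne carbon that bears hydrogen. The new bond O7-C4 joins the oxygen to the alkyne carbon that bears the pyridine ring. These are the two bonds that form.

What becomes of the bonds already there? No bond breaks outright. C1-N6, a triple bond in the nitrile oxide, drops to a double bond. C9-C4, the triple bond of the alkyne, drops to a double bond as well. N6-O7 is drawn as a single bond on both sides of the arrow.

What shape do the reacting atoms take on the way? At the saddle point they form a ring of five atoms.

What is new in the product? `CC(=O)[c:1]1[cH:9][c:4](-c2ccccn2)[o:7][n:6]1` holds an isoxazole ring, and its formal charges are gone. C1 now bears the acetyl group and C9 in the ring, while C4 bears the pyridine ring and O7.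

Geometries from B3LYP-D3(BJ)/def2-SVP; on them electronic energies in the gas phase, barriers from the separated molecules. The barrier of this step: 9.5 kcal/mol at B3LYP/def2-SVP; 4.2 kcal/mol at B3LYP-D3(BJ)/def2-SVP; the move, -5.3 kcal/mol. Over 107 steps of the class, computed alike, that change has a median of -6.7 kcal/mol; its middle eight tenths run from -8.5 kcal/mol to -5.2 kcal/mol: this step lies inside that span. Add the class's median to a barrier at B3LYP/def2-SVP: in eight of ten or more of these steps the sum lay within 1.8 kcal/mol of the barrier at B3LYP-D3(BJ)/def2-SVP; on a next step of the class allow for as much. On this step itself 9.5 kcal/mol with the median added gives 2.8 kcal/mol, 1.4 kcal/mol from the 4.2 kcal/mol at B3LYP-D3(BJ)/def2-SVP: within that allowance.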